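The bonds to be made in `Fc1c(F)c(F)c([C:1]#[N+:7][CH2-:8])c(F)c1F.c1coc([C:6]#[N:4])n1>>Fc1c(F)c(F)c([C:1]2=[N:7][CH2:8][N:4]=[C:6]2c2ncco2)c(F)c1F` are C1-C6 and C8-N4. The step drawn here, read from left to right, is a 1,3-dipolar cycloaddition of a nitrile ylide to a cyano group.

The left side holds two molecules. The first, `[CH2-:8][N+:7]#[C:1]c1c(F)c(F)c(F)c(F)c1F`, is the nitrile ylide: C1 carries a pentafluorophenyl ring and is triply bonded to N7, which bears a formal positive charge, and N7 is joined to the methylene carbon C8, which bears a formal negative charge and two hydrogens. The second, `[N:4]#[C:6]c1ncco1`, is an oxazole with a cyano group on the ring carbon between its oxygen and its nitrogen; C6 is the cyano carbon and N4 the terminal cyano nitrogen. On the right stands one molecule, `Fc1c(F)c(F)c([C:1]2=[N:7][CH2:8][N:4]=[C:6]2c2ncco2)c(F)c1F`, which has no formal charges. Its new ring has five members, C1, N7, C8, N4 and C6 in that order, and is closed by C1-C6. Nothing is broken outright on the way from left to right: no atom leaves either molecule. C6-N4, a triple bond on the left, is a double bond on the right, and C1 and N7, triply bonded on the left, are doubly bonded on the right. The pentafluorophenyl ring and the oxazole ring stand on adjacent carbons of the new ring. N4 and N7 are the ring's two nitrogens, and C8, between them, is the one ring atom that bears hydrogen.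

One set of geometries, optimised at B3LYP-D3(BJ)/def2-SVP, serves both levels; all energies are electronic energies in the gas phase; each reaction energy is taken between the separate, relaxed molecules of the two sides. From M06-2X/def2-TZVP to ωB97M-V/def2-TZVP this step's reaction energy goes from -66.3 kcal/mol to -70.9 kcal/mol: a shift of -4.6 kcal/mol. Within the class, over 54 counted steps, the shift has a median of -4.0 kcal/mol, eight of ten from -4.6 kcal/mol to -3.4 kcal/mol; among those counted, this step lies at the lower end of that span. As to a further step of the class, take 4.0 kcal/mol off the value at M06-2X/def2-TZVP, and the result estimates that step's reaction energy at ωB97M-V/def2-TZVP, allowing 0.6 kcal/mol, that span's farthest reach from its median; such a margin covers the move from one level to the other and says nothing of the error left at the second. Worked on this step, -66.3 kcal/mol less 4.0 kcal/mol makes -70.3 kcal/mol, against -70.9 kcal/mol at ωB97M-V/def2-TZVP; the two values lie 0.6 kcal/mol apart, inside the margin; taken over unchanged, the value at M06-2X/def2-TZVP would lie 4.6 kcal/mol from the one at ωB97M-V/def2-TZVP.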